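Which groups sit on the reacting atoms of `O=C[C@H:8]([F:1])[CH2:2][SiH3:3]>>O=C[CH:8]=[CH2:2].[F:1][SiH3:3]`?

The step drawn here, read from left to right, is a four-centre beta-elimination of a 2-substituted ethylsilane.

The reacting atoms are F1, C8, C2 and Si3. C8 carries fluorine F1, one hydrogen and a formyl group, and it is a stereocentre as drawn. Its neighbour C2 is a methylene carbon that carries the silyl group, whose silicon Si3 bears three hydrogens. F1 and Si3 stand on adjacent carbons.

Which bonds change? The bonds C8-F1 and Si3-C2 break, and Si3-F1 forms. C2-C8 rises to a double bond.

What comes out of the step? Two molecules: `[CH2:2]=[CH:8]C=O`, with the formyl group on C8 of the new double bond and C2 now a terminal methylene, and `[F:1][SiH3:3]`, where Si3 bears F1 and its three hydrogens.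

B3LYP-D3(BJ)/def2-SVP for energies, geometries and harmonic frequencies alike, an ideal gas at 298.15 K and 1 atm; in this class one molecule passes through the saddle point, and barriers count from the reactant at its lowest located minimum.

A free energy of activation holds more than the electronic barrier: the changes in zero-point energy and thermal enthalpy, and the entropy change times minus the temperature.

-1.4 kcal/mol: that is the correction of this step, whose barrier is 36.9 kcal/mol in electronic energy and 35.5 kcal/mol in free energy.

Four in five of 138 counted steps of the class show a correction from -2.0 kcal/mol to -0.7 kcal/mol, median -1.3 kcal/mol; this step's correction lies inside that range.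

The rule to carry over: electronic barrier less 1.3 kcal/mol gives the barrier in free energy, within 0.7 kcal/mol for at least four in five counted steps.

Applied here the rule yields 35.6 kcal/mol, the calculation 35.5 kcal/mol; that leaves 0.1 kcal/mol, which is inside the margin.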